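Student: When somebody quotes the barrier for this cycloaddition, which number do they mean?

Tutor: Look at the drawn structures before any number. The diene is the five-membered ring `Br[c:2]1[cH:7][cH:5]o[cH:6]1`, with a bromine on C2 and the ring oxygen joined to C5 and C6. Its partner is `CC(=O)/[CH:9]=[CH:4]/Cl`, where C9 bears the acetyl group and C4 bears the chlorine. In the product `CC(=O)[C@@H:9]1[C@@H:5]2O[C@@H:6]([C:2](Br)=[CH:7]2)[C@H:4]1Cl`, C5-C9 forms and C6-C4 forms. The reacting atoms make a ring of six atoms at the transition state, and the path treated is the exo one with the ketone s-cis.

A forecaster who saw only the structures reasoned that the ring would give up its cyclic stabilisation on addition. It reasoned that the bromine would draw density out of the diene. The forecaster thought the ketone should help the alkene react, while the chlorine was expected to get in the way at C4. Two new sigma bonds were expected to pay for the loss with only a slim margin.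

Now a convention is needed: unless something else is named, an energy here is an electronic energy at ωB97M-V/def2-TZVP on geometries from B3LYP-D3(BJ)/def2-SVP in the gas phase, and a barrier is counted from the separated molecules. With that settled, the calculation arrives at a barrier of 20.2 kcal/mol in electronic energy above the separated molecules at ωB97M-V/def2-TZVP//B3LYP-D3(BJ)/def2-SVP in the gas phase. On the height of the climb: the blind forecast of 20.0 kcal/mol for the barrier in electronic energy above the separated molecules at ωB97M-V/def2-TZVP//B3LYP-D3(BJ)/def2-SVP in the gas phase came out 0.2 kcal/mol too low, which counts as a hit. The blind forecast of -10.0 kcal/mol for the reaction energy in electronic energy between the separate, relaxed molecules of the two sides at ωB97M-V/def2-TZVP//B3LYP-D3(BJ)/def2-SVP in the gas phase came out 5.0 kcal/mol too high.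

The starting point of the count comes next. The two partners can form a complex on the way to the saddle point, and counting from it yields a barrier of 26.1 kcal/mol in electronic energy above the complex of the two partners at ωB97M-V/def2-TZVP//B3LYP-D3(BJ)/def2-SVP in the gas phase. At the level of the geometries themselves, counted from the complex of the two partners the barrier in electronic energy at B3LYP-D3(BJ)/def2-SVP in the gas phase is 8.0 kcal/mol higher than counted from the separated molecules. One caution: in a basis of this size each partner borrows the other's basis functions once the two are close, which lowers the complex and the transition state by a few kcal/mol against the separated molecules (basis-set superposition).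

Then the level of theory, with the same geometries kept throughout: on the geometries optimised at B3LYP-D3(BJ)/def2-SVP, the saddle point's and those of the minima on both sides, the barrier in electronic energy above the separated molecules in the gas phase comes to 16.0 kcal/mol at B3LYP-D3(BJ)/def2-SVP, 15.6 kcal/mol at B3LYP-D3(BJ)/6-31G(d), 19.8 kcal/mol at B3LYP-D3(BJ)/def2-TZVP, 15.9 kcal/mol at PBE0-D3(BJ)/def2-TZVP and 20.2 kcal/mol at ωB97M-V/def2-TZVP. Against the geometry's own level, going from B3LYP-D3(BJ)/def2-SVP to B3LYP-D3(BJ)/def2-TZVP//B3LYP-D3(BJ)/def2-SVP, in electronic energy in the gas phase, raises the barrier, counted from the separated molecules, by 3.8 kcal/mol. With the other double-zeta basis, going from B3LYP-D3(BJ)/def2-SVP to B3LYP-D3(BJ)/6-31G(d)//B3LYP-D3(BJ)/def2-SVP, in electronic energy in the gas phase, moves the barrier, counted from the separated molecules, by 0.4 kcal/mol, which counts as about the same. For the other functional, going from B3LYP-D3(BJ)/def2-SVP to PBE0-D3(BJ)/def2-TZVP//B3LYP-D3(BJ)/def2-SVP, in electronic energy in the gas phase, moves the barrier, counted from the separated molecules, by 0.2 kcal/mol, which counts as about the same.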